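`[N:7]1(C(C)C)[CH2:2][CH2:5][CH:1]([C:3](Nc2ccccc2OC)=O)[CH2:6][CH2:4]1`

Start with the groups that sit next to the moving part. An isopropyl group hangs on N7, and across the ring C1 carries the amide carbon C3, whose nitrogen leads on to a benzene ring bearing a methoxy group. Here is the whole molecule: `[N:7]1(C(C)C)[CH2:2][CH2:5][CH:1]([C:3](Nc2ccccc2OC)=O)[CH2:6][CH2:4]1`. Read the moving part round the ring, and you get C5-C2-N7-C4-C6-C1. What happens here is a piperidine ring leaving its chair. From the chair the ring goes over to a twist-boat. Which chair do you begin from? The chair is the one in which C3 on C1 is equatorial. The energies and coordinates were produced by the neural network potential OrbMol v2.

The forecaster began from the ordinary cyclohexane picture, treating the ring as a saturated one with a single nitrogen, N7. To leave the chair, it reasoned, the ring had to pass a half-chair-like region where several ring torsions approach eclipsing at once, and the twist-boat beyond kept some torsional strain and cross-ring contact. N7 seemed to soften the ring slightly, with cheaper torsions around it and a lone pair in place of a hydrogen on one side. The isopropyl group was judged to stay pseudo-equatorial without nitrogen inversion, adding only a small penalty near the eclipsed region as its methyl groups crowded C2 and C4. At C1, the amide carbon C3 could take an isoclinal or pseudo-equatorial site in the twist-boat, which promised little added strain. The aryl amide lay beyond the moving part, its contact between the amide hydrogen and the methoxy oxygen persisting throughout, and the forecaster counted it as neither help nor hindrance. It therefore settled on values near those of the parent ring.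

Now turn to the calculation. The potential mimics ωB97M-V/def2-TZVPD. Follow the ring out of the chair with that in mind. Barriers count from the starting form, as gas-phase electronic energy. The path crosses a saddle point 10.9 kcal/mol above the start. A single starting conformer stands behind the barrier. On the barrier the forecaster offered 10.5 kcal/mol, which is 0.4 kcal/mol too low. What does the ring look like at the top? The ring's puckering amplitude reads 0.54 Å at the top, against 0.54 Å in the chair and 0.76 Å in the twist-boat. The sum of the three bond angles at N7 reads 347° at the top, against about 350° in the chair and about 340° in the twist-boat. And where does the path end? The end lies 2.8 kcal/mol above the start. The guess of 5.5 kcal/mol for end minus start lay 2.7 kcal/mol too high. The twist-boat faces a barrier of 8.1 kcal/mol for the way back. This is the first leg of a ring inversion; the way on to the other chair was not computed.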